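Begin with the drawing: `c1cc(cc2c(=O)c(c(oc21)Nc1ccccc1)[CH:5]=[O:9])F.C1CC[C@H]([N:8]1[C:11]1CCOC[CH:2]=1)[C:10](=O)[OH:7]>>c1cc(Nc2c([C@@H:5]([OH:9])[C@@H:2]3/[C:11](=[N+:8]4\[C@@H](CCC4)[C:10]([O-:7])=O)CCOC3)c(=O)c3c(ccc(c3)F)o2)ccc1`. On the substrate, the aldehyde carbon C5 with its oxygen O9 hangs on a ring carbon that has the ring ketone on one side and the carbon bearing the anilino group on the other. In the pyranone proline enamine, C11 carries the proline nitrogen N8 and is double-bonded to C2, the ring carbon next to the methylene that bears the ring oxygen. The carboxylic acid, C10 with O7 and H7, stands on the proline carbon next to N8. Reading across the arrow, C5-C2 forms, H7-O7 breaks and O9-H7 forms. C11-C2 becomes a single bond, N8-C11 becomes a double bond and O9-C5 becomes single. The product carries a positive charge on N8 and a negative charge on O7. The drawing shows an addition of a proline enamine to an aldehyde.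

The forecaster reasoned that the anilino group would make the aldehyde less electrophilic than a simple one. It thought the ring oxygen near C2 would slightly weaken that carbon as a nucleophile. The forecaster expected charge separation at the saddle point to cost energy in the gas phase. It expected attraction between the two partners to put the saddle point well under the intrinsic barrier when counted from the separated molecules. The forecaster reasoned that exchanging a carbon-oxygen pi bond for a carbon-carbon sigma bond should pay. It expected the charged product and the lost aldehyde conjugation to give part of that back in the gas phase. The forecaster reasoned that close contact between iminium and carboxylate should recover much of that cost.

To put figures on this, the scale is gas-phase electronic energy, from the separate molecules, where nothing else is named. The origin of the energies and coordinates is a neural network potential, OrbMol v2. The computation gives a barrier that comes to 9.5 kcal/mol above the isolated molecules, in electronic energy. On that height, the blind guess of 7.0 kcal/mol for the barrier in electronic energy above the separate molecules lies 2.5 kcal/mol under the calculated value. The path was followed from one starting conformer.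

The treatment of low modes after Grimme gives each vibration an entropy between that of a harmonic oscillator and that of a free rotor, closer to the rotor the softer the vibration, while zero-point energy and enthalpy stay harmonic. Free energy (Grimme's treatment of low modes, 298 K, 1 atm) instead of electronic energy lifts the barrier measured from the isolated molecules by 15.5 kcal/mol. The step then faces a barrier that comes to 25.0 kcal/mol above the separate molecules, in free energy.

A barrier can also be counted from the two partners lying together. From the complex of the two partners the electronic barrier is 16.2 kcal/mol higher than from the separated molecules. That zero gives a barrier that comes to 25.7 kcal/mol above the partners' complex, in electronic energy. Beside it stands a barrier that comes to 25.0 kcal/mol above the complex of the two partners, in free energy.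

The two sides differ by a -6.7 kcal/mol reaction energy between the isolated, relaxed molecules of both sides, in electronic energy. The blind forecast of -4.0 kcal/mol for the reaction energy in electronic energy between the separated, relaxed molecules of the two sides lies 2.7 kcal/mol over the calculated value. The step also carries a 9.5 kcal/mol reaction energy from one end of the path to the other (from the complex, not from the separated molecules), in electronic energy. The potential was built to copy ωB97M-V with def2-TZVPD. To match DFT on steps of this kind, the energy of the saddle point was lowered by three tenths of a kcal/mol. Zero-point energy is left out of the electronic energies, and a hydrogen moves in this step. The drawing leaves out a hydrogen bond from a hydrogen on nitrogen of the substrate to O9, present at all three points.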